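The isopropyl member: `CC(C)[C:9]#[N+:5][C-:6](C)[CH:8]=[C:3](C)[CH3:1]>>CC(C)/[CH:9]=[N:5]/[C:6](C)=[CH:8]\[C:3](C)=[CH2:1]`

The 3-furyl member: `C[C:3]([CH3:1])=[CH:8][C-:6](C)[N+:5]#[C:9]c1ccoc1>>C[C:3](=[CH2:1])/[CH:8]=[C:6](C)\[N:5]=[CH:9]\c1ccoc1`

Each of the two reactions drawn here, read from left to right, is a [1,6] shift of hydrogen from a methyl group, cis to the dipole on the far carbon of the vinyl group, to the nitrile carbon of a C-vinyl nitrile ylide, giving a 2-azatriene.

The single change between the two structures is the group on C9: an isopropyl group in the isopropyl member, a 3-furyl group in the 3-furyl member. The 3-furyl group is a five-membered ring of four carbons and one oxygen, attached through a ring carbon that does not touch the oxygen. Each reactant has C9 triple-bonded to N5, which carries the positive charge. N5 is joined to C6, which carries the negative charge and a methyl group. C6 is bonded to C8, a carbon with one hydrogen, and C8 is double-bonded to C3, which holds two methyl groups. One of these methyl carbons is C1, and H1 is one of its hydrogens. In both reactions one bond forms and one breaks: H1-C9 forms and H1-C1 breaks. The changed group sits directly on C9, the atom that takes up H1. C1-C3 rises to a double bond, C3-C8 drops to a single bond and C8-C6 rises to a double bond. Each product is an open chain: C9, bearing H1 and the changed group, is double-bonded to N5, and N5 carries the carbon chain C6, C8, C3, C1, which ends in a methylene group.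

For either member a barrier is the height above the reactant at its lowest located minimum; at 1.0 kcal/mol or less a gap counts as too close to call; the geometries come from B3LYP-D3(BJ)/def2-SVP for both levels; electronic energy and the gas phase apply to every barrier here.

At M06-2X/def2-TZVP the barrier is 14.7 kcal/mol for the isopropyl member and 16.2 kcal/mol for the 3-furyl member: the two lie 1.5 kcal/mol apart, and the isopropyl member has the lower barrier.

The isopropyl member's barrier stands at 14.0 kcal/mol and the 3-furyl member's at 15.3 kcal/mol at ωB97M-V/def2-TZVP: the two lie 1.3 kcal/mol apart, and the isopropyl member has the lower barrier.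

The change from M06-2X/def2-TZVP to ωB97M-V/def2-TZVP moves the isopropyl member's barrier by -0.7 kcal/mol and the 3-furyl member's by -0.9 kcal/mol; taken as the 3-furyl member's barrier less the isopropyl member's, the gap is +1.5 kcal/mol at M06-2X/def2-TZVP and +1.3 kcal/mol at ωB97M-V/def2-TZVP, a move of 0.2 kcal/mol.

Across 123 counted pairs of 113 reactions in this class, the median size of a barrier's move is 0.9 kcal/mol, that of a gap's move 0.1 kcal/mol; 0.4 kcal/mol or less is the move of eight gaps in ten; 40 of the pairs have a gap that is called at M06-2X/def2-TZVP: at ωB97M-V/def2-TZVP the order is kept in 38 of these, turned round in none and too close to call in 2; the class's count takes in this pair too.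

If a further pair of this class is in question, carry the gap over from M06-2X/def2-TZVP to ωB97M-V/def2-TZVP unchanged and allow 0.4 kcal/mol, which covers eight cases of ten; the barriers themselves move at least twice as far: 0.9 kcal/mol in the median against 0.1 kcal/mol; these numbers leave aside how near either level comes to the truth.

Worked on this pair: a move of 0.2 kcal/mol, within the allowance of 0.4 kcal/mol; the pair's order holds: the isopropyl member has the lower barrier at M06-2X/def2-TZVP and at ωB97M-V/def2-TZVP.

How often such an estimate holds was counted on some computed cases of the class; for further cases it may hold less often.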